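Read the groups at the reacting atoms straight off the drawing, and you have the start of this case: `CC(=O)[C:5]#[N+:6][N-:8]C.FC(F)(F)[C:2]#[N:7]>>CC(=O)[c:5]1[n:6][n:8](C)[c:2](C(F)(F)F)[n:7]1`. As drawn, from left to right, this step is a 1,3-dipolar cycloaddition of a nitrile imine to a nitrile. What do you see at the reacting atoms of the left-hand molecule? C5 carries an acetyl group and is triple-bonded to N6, which bears the formal plus charge. N6 is bonded in turn to N8, which bears the formal minus charge and a methyl group. And its partner? There, C2 carries a trifluoromethyl group and is triple-bonded to N7, a terminal nitrogen with no substituent. What stands on the right-hand side? You find one molecule with no formal charges, a five-membered ring of two carbons and three nitrogens, running C5, N6, N8, C2, N7 and back to C5. Which bonds are new? Two bonds form, C5-N7 and N8-C2, each joining an end of the three-atom chain to an atom of the partner. Which bonds are gone? No bond breaks. C5-N6 and N7-C2 are triple bonds on the left and ring bonds on the right. A reaction energy is the difference between the separate, relaxed molecules of the two sides; the two levels differ in how the energy is computed, not in the structures: the geometries are those of B3LYP-D3(BJ)/def2-SVP; electronic energies in the gas phase are used throughout. This step's reaction energy reads -89.9 kcal/mol at M06-2X/def2-TZVP and -92.5 kcal/mol at ωB97M-V/def2-TZVP, a shift of -2.6 kcal/mol. For this class (63 counted steps), the same change of level shifts the reaction energy by -2.6 kcal/mol in the median, by -3.4 kcal/mol to -1.9 kcal/mol in eight of ten; among those counted, this step lies inside that span. For a further step of this class, the reaction energy at ωB97M-V/def2-TZVP is estimated as the one at M06-2X/def2-TZVP less 2.6 kcal/mol, allowing 0.8 kcal/mol, that span's farthest reach from its median; the margin is on the shift between the two levels alone, not on how accurate either level is. On this step -89.9 kcal/mol less 2.6 kcal/mol gives -92.5 kcal/mol, which is the value computed at ωB97M-V/def2-TZVP to the tenth.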